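Look at the groups on and next to the reacting atoms in this reaction: `[C:8]1(C(=O)O[C@H]2[C@H]3[C@]4(C)O[C@H]([C@@]3(C(=CC[C@@H]12)C)O)C4)=[CH2:3].C[CH:9]C>>O=C1[C:8]([CH2:3][CH:9](C)C)[C@H]2[C@@H](O1)[C@H]1[C@]3(C[C@@H]([C@]1(O)C(=CC2)C)O3)C`. What do you see at C3? It is a methylene carbon, carrying two hydrogens and joined by its double bond to C8. C8 is the busier end of that alkene: it carries the carbonyl carbon of a cyclic ester and a ring carbon with one hydrogen. And C9? That is the radical carbon of the isopropyl radical, with two methyl groups and one hydrogen.

As drawn, the step is an addition of a carbon radical to the unsubstituted end of an alkene that bears a carbonyl group.

Now, what has to change? C3-C9 forms, as a new bond, and you will find nothing that breaks. C3-C8 falls to a single bond, and in the product the unpaired electron sits on C8, right beside the carbonyl group. So you watch C3-C9 and C3-C8. The drawn double bond comes out as C3-C8 at 1.32 Å at the reactant end of the path.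

How far apart are C3 and C9 in the transition structure, and how far has the double bond stretched there? The optimised structure shows C3-C9 at 2.39 Å at the saddle point and C3-C8 at 1.34 Å at the transition state. The new bond and the former double bond then appear as C3-C9 at 1.55 Å in the path's last minimum and C3-C8 at 1.48 Å at the product end of the path.

How high is the climb, and where does the step finish? The measure is gas-phase free energy (low modes treated after Grimme, at 298 K and 1 atm), from the two partners' complex. The origin of both geometries and energies is the neural network potential OrbMol v2. The addition of the isopropyl radical to the substrate faces a barrier of 4.5 kcal/mol. For the step as a whole, the calculation shows a reaction energy of -24.9 kcal/mol, between the path's two minima. The barrier starts from a single conformer and arrangement of the partners, and a lower one may exist. The potential was built to copy ωB97M-V in def2-TZVPD.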